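`O=[C:4]1[O:9][CH2:3][C@H:6]1c1ccncc1`

A pyridine ring sits on C6 of `O=[C:4]1[O:9][CH2:3][C@H:6]1c1ccncc1`, joined through the ring carbon opposite its nitrogen. Beside that ring, C6 carries one hydrogen and is bonded to C3 and C4, which gives it four different groups: C6 is a stereocentre. C3 is a methylene carbon, bonded to C6 and O9 and bearing two hydrogens. C4 is a carbonyl carbon whose oxygen has no label, and O9 is the ester oxygen that links C4 to C3.

What is the reaction as drawn? It is `O=[C:4]1[O:9][CH2:3][C@H:6]1c1ccncc1>>O=[C:4]=[O:9].c1cc([CH:6]=[CH2:3])ccn1`. As drawn, from left to right, this step is a loss of carbon dioxide from a beta-lactone ([2+2] cycloreversion to an alkene).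

How are these atoms joined in the reactant? The molecule has two rings, a four-membered lactone and the six-membered pyridine. Going round the lactone, C4 is bonded to O9, O9 to C3, C3 to C6, and C6 back to C4. The atoms of the pyridine ring carry no labels, and none of its bonds stands among those that change.

Which bonds are lost? Two bonds of the lactone ring break, and they lie opposite each other in it. C6-C4 joins the ring carbon bearing the pyridine to the carbonyl carbon. C3-O9 joins the methylene carbon to the ester oxygen.

What is new in the two products? The remaining two ring bonds each rise to a double bond. In `O=[C:4]=[O:9]`, O9-C4 is now a double bond, and C4 bears two doubly bonded oxygens, O9 and the unlabelled one. In `[CH2:3]=[CH:6]c1ccncc1`, C6-C3 is the new double bond: C6 bears its hydrogen and the pyridine ring, C3 its two hydrogens, and the stereocentre is gone.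

Both barriers are electronic energies in the gas phase, counted from the reactant at its lowest located minimum, on geometries from B3LYP-D3(BJ)/def2-SVP. The barrier of this step: 37.9 kcal/mol at B3LYP-D3(BJ)/def2-SVP; 35.2 kcal/mol at B3LYP-D3(BJ)/def2-TZVP; the move, -2.7 kcal/mol. Of its class 166 steps are computed alike: for them that move has a median of -3.1 kcal/mol, and eight of ten lie between -3.9 kcal/mol and -2.3 kcal/mol: this step lies inside that span. The barrier at B3LYP-D3(BJ)/def2-SVP with the class's median added came within 0.8 kcal/mol of the barrier at B3LYP-D3(BJ)/def2-TZVP in eight of ten or more of these steps: allow for as much on a next step of the class. On this step itself 37.9 kcal/mol with the median added gives 34.8 kcal/mol, 0.4 kcal/mol from the 35.2 kcal/mol at B3LYP-D3(BJ)/def2-TZVP: within that allowance.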